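The methoxy member is `C[N+:9](=[CH2:8])[N-:7]C(=O)C(F)(F)F.CO[C:1](C)=[CH2:2]>>CO[C@:1]1(C)[CH2:8][N:9](C)[N:7](C(=O)C(F)(F)F)[CH2:2]1`, and the ethyl member is `C[N+:9](=[CH2:8])[N-:7]C(=O)C(F)(F)F.CC[C:1](C)=[CH2:2]>>CC[C@:1]1(C)[CH2:8][N:9](C)[N:7](C(=O)C(F)(F)F)[CH2:2]1`.

Taken from left to right as drawn, each of the two reactions is a 1,3-dipolar cycloaddition of an azomethine imine to an alkene.

Both reactions have the same azomethine imine on the left-hand side, `C[N+:9](=[CH2:8])[N-:7]C(=O)C(F)(F)F`: the methylene carbon C8 is double-bonded to the cationic N9, which carries a methyl group, and N9 is joined to the anionic N7, which carries the trifluoroacetyl group. The second molecule on the left-hand side is an alkene, `CO[C:1](C)=[CH2:2]` in the methoxy member and `CC[C:1](C)=[CH2:2]` in the ethyl member, with a double bond between C1 and the methylene carbon C2 and a methyl group on C1. The right-hand side of the methoxy member is `CO[C@:1]1(C)[CH2:8][N:9](C)[N:7](C(=O)C(F)(F)F)[CH2:2]1`, and that of the ethyl member is `CC[C@:1]1(C)[CH2:8][N:9](C)[N:7](C(=O)C(F)(F)F)[CH2:2]1`. Each is one molecule with a five-membered ring of three carbons and two nitrogens. Two bonds form in both reactions: C8-C1 forms, and N7-C2 forms. C8-N9 drops to a single bond, and C1-C2 drops to a single bond. The formal charges on N9 and N7 are gone on the right-hand side. The one group that is changed stands on C1: the methoxy member has a methoxy group there, bound through its oxygen, and the ethyl member has an ethyl group, bound through its methylene carbon. C1 is itself an atom whose bonds change. The group stands directly on it on both sides: on the alkene carbon on the left, and on the ring carbon between C8 and C2 on the right.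

A difference of 1.0 kcal/mol or less is too close to call; above that, the lower reaction energy is the more negative or less positive one; a reaction energy is, for both members, the difference between the separate, relaxed molecules of the two sides, left-hand side subtracted from right-hand side; what is compared throughout is the electronic reaction energy at B3LYP-D3(BJ)/def2-SVP; the four numbers rest on the structures optimised in the gas phase.

The methoxy member's reaction energy in the gas phase amounts to -38.2 kcal/mol, the ethyl member's to -42.4 kcal/mol; the two differ by 4.2 kcal/mol, with the ethyl member the lower.

The methoxy member has a reaction energy of -35.6 kcal/mol in a conductor-like polarizable continuum model of toluene, the ethyl member one of -40.1 kcal/mol: a difference of 4.5 kcal/mol, and the ethyl member lies lower.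

Run the ethyl member's reaction forwards and the methoxy member's backwards, on paper: the energy of that exchange is the ethyl member's reaction energy less the methoxy member's.

The methoxy member's reaction energy shifts by +2.6 kcal/mol between the gas phase and the conductor-like model of toluene; the ethyl member's shifts by +2.3 kcal/mol; the difference reads -4.2 kcal/mol in the gas phase and -4.5 kcal/mol in the conductor-like model of toluene and so changes by 0.3 kcal/mol.

For 288 counted pairs from 303 reactions of the class, one reaction energy shifts by 2.9 kcal/mol and a pair's difference by 0.4 kcal/mol (median sizes); in eight pairs out of ten the difference changes by 0.8 kcal/mol at most; ranking is possible in the gas phase for 200 pairs: in the conductor-like model of toluene the ranking comes out the same in 184, opposite in none, too close to call in 16; the pairs counted for the class include this pair.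

For one more pair from the class, carry the difference in the gas phase over unchanged; eight times out of ten the difference in the conductor-like model of toluene lies within 0.8 kcal/mol of that; of the 200 ranked pairs the ranking survives in 184; single reaction energies are shifted at least twice as much, 2.9 kcal/mol against 0.4 kcal/mol in the median; the 0.8 kcal/mol reflects how the differences scatter, not how accurate the continuum model is.

In this pair the difference changes by 0.3 kcal/mol, within the rule's 0.8 kcal/mol; the ethyl member stays the lower member, in the gas phase and in the conductor-like model of toluene.

How often such an estimate holds was counted on some computed cases of the class; for further cases it may hold less often.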